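Looking at `COC(=O)[N-:6]/[N+:8](C)=[N:4]/C.C[Se][CH:9]=[CH2:2]>>COC(=O)[N:6]1[N:8](C)[N:4](C)[C@@H:9]([Se]C)[CH2:2]1`, which bonds have to be made and which broken, and is it N4-C9 and N6-C2 that are new?

As drawn, from left to right, this step is a 1,3-dipolar cycloaddition of an azimine to an alkene.

Yes: N4-C9 and N6-C2 are the two new bonds, each joining an end of the azimine to an end of the alkene. No bond breaks outright. Two drawn double bonds change instead: N4-N8 drops to a single bond, and C9-C2 drops to a single bond.

The azimine `COC(=O)[N-:6]/[N+:8](C)=[N:4]/C` is a chain of three nitrogen atoms. N6 at one end carries the formal negative charge and a methoxycarbonyl group, N8 in the middle carries the formal positive charge and a methyl group, and N4 at the other end carries a methyl group. The alkene `C[Se][CH:9]=[CH2:2]` has a methylseleno group and one hydrogen on C9, and C2 is its methylene end.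

The product `COC(=O)[N:6]1[N:8](C)[N:4](C)[C@@H:9]([Se]C)[CH2:2]1` is a neutral ring of five atoms, running N6, N8, N4, C9, C2, with every ring bond single and the formal charges gone. In it C9 is a stereocentre, drawn with one configuration.

Each reaction energy is taken between the separate, relaxed molecules of the two sides; the geometries come from B3LYP-D3(BJ)/def2-SVP and stay the same at both levels; electronic energies in the gas phase are used throughout. The reaction energy of this step is -44.9 kcal/mol at M06-2X/def2-TZVP, -47.1 kcal/mol at ωB97M-V/def2-TZVP: the reaction energy shifts by -2.2 kcal/mol. Among the 232 steps counted for this class, the shift has its median at -2.1 kcal/mol; -2.6 kcal/mol to -1.2 kcal/mol holds eight of ten; this step is among those counted and lies inside that span. Given a further step of the class, take 2.1 kcal/mol off the value at M06-2X/def2-TZVP, and the result estimates that step's reaction energy at ωB97M-V/def2-TZVP, usually to within 0.9 kcal/mol, as far as that span reaches from the median; that margin is on the change of level alone. For this step the rule yields -44.9 kcal/mol less 2.1 kcal/mol, that is -47.0 kcal/mol; the calculation at ωB97M-V/def2-TZVP has -47.1 kcal/mol; the two values lie 0.1 kcal/mol apart, inside the margin.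

How often such an estimate holds was counted on some computed cases of the class; for further cases it may hold less often.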